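Looking at `CC(=O)OC[C:9](=[O:8])[Si:3](C)(C)C>>CC(=O)OC[C:9][O:8][Si:3](C)(C)C`, which bonds have to be made and broken, and what can be said of the barrier of this step?

Si3-O8 is the bond that has to form, and Si3-C9 is the bond that has to break. As drawn, from left to right, this step is a 1,2-shift of silicon from carbon to oxygen in an acylsilane.

Let us read the reactant patiently from its left end. A methyl group sits on the carbonyl carbon of an acetate ester. The single-bonded oxygen of that ester is joined to a methylene group, and the methylene group is joined to C9. C9 is a carbonyl carbon too: it carries O8 by a double bond, and its third neighbour is Si3. The group on C9 beside O8 and Si3 is therefore an acetoxymethyl group. Si3 has four neighbours in the reactant, namely C9 and three methyl groups. O8 has C9 as its one neighbour. The molecule is neutral, and no atom in it is drawn with a formal charge.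

Now to the change itself. C9-O8 drops to a single bond in the same step. Beyond the three reacting atoms, the drawing stays the same on both sides: the acetate ester, the methylene group and the three methyl groups on silicon all reappear as they were.

In the product, `CC(=O)OC[C:9][O:8][Si:3](C)(C)C`, O8 is a bridge that bears C9 and Si3, each by a single bond. As drawn, C9 is a carbene carbon, with two neighbours, the methylene group and O8, and no hydrogen.

Geometries from B3LYP-D3(BJ)/def2-SVP; on them electronic energies in the gas phase, barriers from the reactant at its lowest located minimum. Between B3LYP-D3(BJ)/def2-SVP and ωB97M-V/def2-TZVP this step's barrier moves by -7.0 kcal/mol: from 37.4 kcal/mol to 30.4 kcal/mol. In its class, 43 steps computed alike, the same change comes to -7.1 kcal/mol in the median and to between -7.8 kcal/mol and -6.7 kcal/mol in eight of ten: this step lies inside that span. In eight of ten or more of these steps the class's median, added to the barrier at B3LYP-D3(BJ)/def2-SVP, gave the barrier at ωB97M-V/def2-TZVP to within 0.7 kcal/mol: on a next step of the class computed alike allow for that much. On this step itself 37.4 kcal/mol with the median added gives 30.3 kcal/mol, 0.1 kcal/mol from the 30.4 kcal/mol at ωB97M-V/def2-TZVP: within that allowance; without the median added the miss is 7.0 kcal/mol; this step is itself among the 43 steps counted.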